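Begin at the reactant end of the path, where every bond is as drawn: `C[C-:9]=[NH2+:4].CNC[CH3:3]>>CNC[CH2:3][CH:9](C)[NH2:4]`. The first partner is a small fragment: C9 carries a methyl group and a formal negative charge, and a double bond joins it to N4, which carries two hydrogens and a formal positive charge. The second partner is an amine with a methyl group and an ethyl group on its nitrogen. C3 is the carbon at the free end of the ethyl group, and H3 is one of the hydrogens on C3. On the right of the arrow, C9 has four neighbours: its methyl carbon, N4, C3 and the former H3.

Reading the two sides against each other, C9-H3 is a new bond, C9-C3 is a new bond, C3-H3 breaks, and C9-N4 drops to a single bond. In the calculation, three of the four named atoms, C9, C3 and H3, form a ring at the transition state, and C9-N4 lies outside that ring.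

The drawing shows which bonds change, and there its testimony ends. What has to be known? How high is the transition state? Where on the path does it lie? And do the bonds C9-H3, C9-C3 and C3-H3 change together or one after the other?

A number means nothing without its convention. Energies are given in electronic energy at B3LYP-D3(BJ)/def2-SVP in the gas phase, unless something else is named, and a barrier is counted from the complex of the two partners. Bond orders are Wiberg bond orders in the IAO basis and charges are IAO charges.

Take the distances from C9 to H3 and to C3, and the bond between C3 and H3. At 24% of the stretch of the path in which the bonds change the electronic energy at B3LYP-D3(BJ)/def2-SVP in the gas phase is 13.1 kcal/mol above the complex of the two partners, with C9-H3 at 1.70 Å (bond order 0.12), C9-C3 at 2.69 Å (0.09), C3-H3 at 1.10 Å (0.83).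

Now the height of the saddle point, the number a careful reader asks for next. The calculation finds a barrier in electronic energy above the complex of the two partners at B3LYP-D3(BJ)/def2-SVP in the gas phase that comes to 30.9 kcal/mol. Right beside it stands a barrier in electronic energy above the complex of the two partners at ωB97M-V/def2-TZVP//B3LYP-D3(BJ)/def2-SVP in the gas phase that comes to 37.8 kcal/mol.

Where on the path does this saddle point stand? The transition state lies at 56% of the stretch of the path in which the bonds change. A position along the path is one measure, and the state of the bonds is another. Judged by how far the bond changes have come, the transition state is late.

How do the bonds compare at that point? At the transition state, C9-C3 is less advanced than C9-H3, and at the transition state, C9-C3 is less advanced than C3-H3.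

That leaves the question of sequence, which needs one measure laid on all three bonds alike. C9-H3 is half changed at 50% of the stretch of the path in which the bonds change, and C3-H3 is half changed at 50% of that stretch. For the carbon-carbon bond, C9-C3 is half changed at 57% of that stretch.

And the profile as a whole? The path runs in one stage.

The three atoms C9, C3 and H3 are the ones to watch again. At 100% of the stretch of the path in which the bonds change the electronic energy at B3LYP-D3(BJ)/def2-SVP in the gas phase is 15.0 kcal/mol below the complex of the two partners, with C9-H3 at 1.10 Å (bond order 0.95), C9-C3 at 2.05 Å (0.82), C3-H3 at 2.46 Å (0.00).

The point at 100% of that stretch is not the path's end: its energy stands 29.3 kcal/mol above the minimum at the product end of the path. For the whole step, the calculation gives a -44.3 kcal/mol reaction energy in electronic energy between the minima at the two ends of the path at B3LYP-D3(BJ)/def2-SVP in the gas phase.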